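`N#Cc1ccc([N:1]=[N+:2]=[N-:8])cc1.COC(=O)C[C:6]#[CH:7]`

Look at the azide first. Its nitrogen N1 sits directly on a benzene ring, and that ring carries a cyano group on the carbon across from N1. N2 stands between N1 and the end nitrogen N8, and N8 carries no group at all. Now the alkyne. C7 is the end carbon and holds a hydrogen, while C6 carries a methylene group that leads on to a methyl ester. So the two ends of the triple bond carry different groups, and so do the two ends of the azide. The step as drawn is `N#Cc1ccc([N:1]=[N+:2]=[N-:8])cc1.COC(=O)C[C:6]#[CH:7]>>COC(=O)C[c:6]1[n:1](-c2ccc(C#N)cc2)[n:2][n:8][cH:7]1`. As drawn, from left to right, this step is a 1,3-dipolar cycloaddition of an azide to an alkyne.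

The drawn product holds a five-membered ring of three nitrogens and two carbons. Three of those ring atoms come from the azide and two from the alkyne. The new bonds are N1-C6, which links the nitrogen bearing the aryl group to the carbon bearing the ester arm, and N8-C7, which links the end nitrogen to the end carbon. The aryl group and the ester arm therefore stand on neighbouring ring atoms, and C7 keeps its hydrogen. The cyano group and the ester group appear unchanged on both sides of the drawing.

Now for the numbers. Unless something else is named, barriers are counted from the complex of the two partners and given in electronic energy, in the gas phase, at B3LYP-D3(BJ)/def2-SVP. The charges are IAO charges and the bond orders are of Wiberg's kind, in the IAO basis. The path has a single stage.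

Where does the transition state lie? The transition state comes at 29% of the stretch of the path in which the bonds change. The atoms to look at there are N1, C6, N8 and C7. 29% of the way along the stretch of the path in which the bonds change, the electronic energy at B3LYP-D3(BJ)/def2-SVP in the gas phase lies 20.1 kcal/mol above the complex of the two partners; N1-C6 measures 2.27 Å (bond order 0.24), N8-C7 measures 2.07 Å (0.35).

How high is the climb to that point? The calculation gives a 20.1 kcal/mol barrier at B3LYP-D3(BJ)/def2-SVP in the gas phase, in electronic energy, above the complex of the two partners. Beside it stands a 25.2 kcal/mol barrier at ωB97M-V/def2-TZVP//B3LYP-D3(BJ)/def2-SVP in the gas phase, in electronic energy, above the complex of the two partners.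

How far have the new bonds come by then? The two forming bonds have made 23% of their change in bond order at the transition state, on average: by that measure (under 40% early, over 60% late) it is early; where it lies on the way, in per cent of the stretch, is another measure.

Then, past the transition state, the atoms to look at are again N1, C6, N8 and C7. 77% of the way along the stretch of the path in which the bonds change, the electronic energy at B3LYP-D3(BJ)/def2-SVP in the gas phase lies 21.7 kcal/mol below the complex of the two partners; N1-C6 measures 1.77 Å (bond order 0.86), N8-C7 measures 1.49 Å (1.10).

The point at 77% of that stretch is not the path's end: its energy stands 40.0 kcal/mol above the minimum at the product end of the path. The step as a whole carries a -61.7 kcal/mol reaction energy at B3LYP-D3(BJ)/def2-SVP in the gas phase, in electronic energy, between the minima at the two ends of the path.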